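As drawn, the two reactants share one skeleton. In `C/[CH:9]=[CH:1]\[N:6]=[C:7](/C)O` the chain runs from C9, which carries a methyl group and a hydrogen, through C1 and N6 to C7, which carries a methyl group and a hydroxy group. The ring closes when the new bond C7-C9 forms, giving the four-membered ring of `C[CH:9]1[CH:1]=[N:6][C:7]1(C)O`. The one change is made on C1: a hydrogen there in the hydrogen member, a hydroxy group in the hydroxy member, `C/[C:7](O)=[N:6]\[C:1](O)=[CH:9]/C`. C1 takes on no new neighbour. It stands between C9 and N6, directly next to one end of the new bond, and inside the ring of four reacting atoms at the transition state.

From the structures alone, the forecaster reasoned that a hydroxy group on C1 would push electron density through the double bond onto C9. It reasoned that C9 would then attack C7 as a better nucleophile, and that C7 would act as the electrophilic end. The forecaster expected this polarisation to stabilise the transition state of the hydroxy member. It also thought that the hydroxy group would stabilise reactant and product alike, so that the net effect on the barrier should be small. The forecaster therefore expected the hydroxy member to have the lower barrier, by a narrow margin.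

A word on conventions: barriers are counted from the minimum at the reactant end of the path; unless something else is named they are given in electronic energy, in the gas phase, at ωB97M-V/def2-TZVP//B3LYP-D3(BJ)/def2-SVP. As to which member lies where, the blind forecast that the hydroxy member would have the lower barrier holds: the barrier in electronic energy above the minimum at the reactant end of the path at ωB97M-V/def2-TZVP//B3LYP-D3(BJ)/def2-SVP in the gas phase for the hydrogen member, 46.2 kcal/mol, is higher than that for the hydroxy member, 37.0 kcal/mol. In the calculation, the barrier in electronic energy above the minimum at the reactant end of the path at ωB97M-V/def2-TZVP//B3LYP-D3(BJ)/def2-SVP in the gas phase of the hydroxy member lies 9.2 kcal/mol below that of the hydrogen member. On the size of that difference, the blind forecast of 2.0 kcal/mol for the gap by which the hydroxy member would lie below the other, both barriers taken in electronic energy above the minimum at the reactant end of the path at ωB97M-V/def2-TZVP//B3LYP-D3(BJ)/def2-SVP in the gas phase, came out 7.2 kcal/mol too small.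

The two saddle points can now be set side by side, beginning with the bond that closes the ring. In the optimised structures, C7-C9 at the transition state of the hydroxy member, 2.20 Å, is longer than that bond at the transition state of the hydrogen member, 2.14 Å. On the position along the path, the transition state is central in both members. Where the step ends is the next thing to ask, and here the reaction energy in electronic energy between the minima at the two ends of the path at ωB97M-V/def2-TZVP//B3LYP-D3(BJ)/def2-SVP in the gas phase for the hydrogen member, 15.8 kcal/mol, is higher than that for the hydroxy member, 5.0 kcal/mol. At this level and between these minima, the hydroxy group thus stabilises the product more than the reactant, where the forecaster had expected it to stabilise the two alike.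

The changed group sits next to C9. For the charges, bond orders are Wiberg bond orders in the IAO basis and charges are IAO charges, at B3LYP-D3(BJ)/def2-SVP. At that carbon, the charge on C9 at the transition state of the hydrogen member, -0.24 e, is more positive than that at the transition state of the hydroxy member, -0.28 e. The other end of the new bond shows a charge of 0.37 e on C7 at the transition state of the hydrogen member, beside a charge of 0.39 e on C7 at the transition state of the hydroxy member. Does the charge on C9 go along with the barrier in this pair?

In this pair the lower barrier in electronic energy above the minimum at the reactant end of the path at ωB97M-V/def2-TZVP//B3LYP-D3(BJ)/def2-SVP in the gas phase goes with the more negative charge on C9 at the transition state.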